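Question: for the addition of `C=C(C)C` to the three-membered ring of `C/N=C1\NO1`, giving `C/N=C1\CC(C)(C)ON1`, what does a forecast made from the structures alone say about the transition state and the barrier, and what does the calculation give?

The forecaster could see the two reactants, the product and the list of bonds that change. It could see no length, no bond order, no charge and no energy. With labels the reaction is `C[C:7](C)=[CH2:5].C/N=[C:4]1\N[O:6]1>>C/N=[C:4]1/N[O:6][C:7](C)(C)[CH2:5]1`. In the reactant ring C4 carries the exocyclic methylimine group and is bonded to the ring nitrogen and to O6. In the alkene C5 is the methylene end and C7 bears the two methyl groups. Between reactants and product C5-C4 forms, C7-O6 forms and C4-O6 breaks, and the alkene bond C7-C5 drops to a single bond. The product is a five-membered ring, and the reacting atoms C4, C5, C7 and O6 make a ring of four atoms at the saddle point.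

The forecaster reasoned that a stretching C4-O6 bond would leave C4 with cationic character, which it thought both attached nitrogens would stabilise, and that O6 would become the negative end. It reasoned that C5 would act as the nucleophilic end of the alkene and would bond to C4. The forecaster thought that C7 could carry positive charge with the help of its two methyl groups, and that C7 would receive the oxygen. The forecaster concluded that the carbon-carbon contact should be the shorter of the two new contacts at the saddle point, and that the carbon-oxygen contact should remain the longer one. For the barrier, the forecaster argued that stretching the ring bond and giving up the alkene pi bond would cost energy, while it expected the opening of the small ring and the two nitrogens on C4 to pay some of this back. The forecaster thought that an energy-releasing step would pull the saddle point toward the reactant side, but it reasoned that the need to open the ring would oppose this. Its guess for the position was therefore a central transition state.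

Now the calculation, geometry before energy. The saddle point shows 1.64 Å for C5-C4 and 2.11 Å for C7-O6 and 1.53 Å for C4-O6 at the transition state. For what follows on electrons, charges are IAO charges and bond orders are Wiberg bond orders in the IAO basis, at B3LYP-D3(BJ)/def2-SVP on the data set's geometries. On the two new bonds: the bond order of C5-C4 at the transition state, 0.76, is larger than that of C7-O6, 0.25. On how far each has come: C5-C4 has made 79% of its change in bond order at the transition state, and C7-O6 has made 28% of its change in bond order. For the ring bond, C4-O6 has made 33% of its change in bond order. Averaged, the three forming and breaking bonds have made 46% of their change in bond order on average, and the calculation gives a synchronicity of 0.65 at the transition state. The charges on the four reacting atoms are 0.40 e on C4 at the transition state, -0.35 e on O6 and 0.25 e on C7, next to -0.31 e on C5.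

The question of height comes next. For the energies, the level is B3LYP-D3/TZVP in the gas phase and the energies are given in electronic energy, unless something else is named; a barrier is counted from the separate reactants, each as the data set optimised it on its own. The saddle point and the energies, at B3LYP-D3/TZVP, come from the RGD1 data set, which assigned the saddle point to this reaction with a trained classifier and reports no path followed from it at a DFT level; ours, on the data set's geometries, are the bond orders and charges, at B3LYP-D3(BJ)/def2-SVP. The calculation gives a barrier in electronic energy at B3LYP-D3/TZVP in the gas phase (above the separate reactants, each as the data set optimised it on its own) that comes to 41.1 kcal/mol. For the balance of the two sides it gives a -47.4 kcal/mol reaction energy in electronic energy at B3LYP-D3/TZVP in the gas phase (between the molecules of the two sides, each as the data set optimised it on its own). The way back has a reverse barrier of 88.4 kcal/mol in electronic energy at B3LYP-D3/TZVP in the gas phase (above the product as the data set optimised it on its own).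

The verdicts, item by item. On the position of the saddle point: the blind forecast that the transition state would be central holds: the transition state is central. On the carbon-carbon contact: the blind forecast of 2.05 Å for C5-C4 at the transition state is 0.41 Å longer than the calculated value. On the carbon-oxygen contact: the forecast of 2.35 Å for C7-O6 is 0.24 Å longer than the calculated value. On the height: the blind forecast of 27.0 kcal/mol for the barrier in electronic energy at B3LYP-D3/TZVP in the gas phase (above the separate reactants, each as the data set optimised it on its own) lies 14.1 kcal/mol under the calculated value.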